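`N#Cc1cccc(-c2cn[c:8]([N:2]=[N+:5]=[N-:9])[n:3]c2)c1`

You have an azide group on C8 of a pyrimidine ring, and right beside C8 stands the ring nitrogen N3: `N#Cc1cccc(-c2cn[c:8]([N:2]=[N+:5]=[N-:9])[n:3]c2)c1>>N#Cc1cccc(-c2cn[c:8]3[n:2][n:5][n:9][n:3]3c2)c1`. As drawn, from left to right, this step is an azide-tetrazole ring closure.

What exactly is the reactant? Its core is a six-membered pyrimidine ring with two ring nitrogens, and C8 is the carbon between them. One of these nitrogens is N3; the other carries no label, and none of its bonds is among those that change. Opposite C8, the pyrimidine ring bears a phenyl ring, and that phenyl ring carries a cyano group in the meta position. Both stand unchanged on either side of the arrow.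

How is the azide group built? You see three nitrogens in a row. N2 is bonded to C8 by a bond drawn single, N5 is the central atom with a formal positive charge, and N9 is the end atom with a formal negative charge. Double bonds join the three as drawn. And N3? It has two ring neighbours, C8 and a ring carbon that bears a hydrogen.

Which bonds change? The one new bond is N3-N9, which forms between the ring nitrogen and the end of the azide chain. C8-N2 gains double-bond character. N2-N5 and N5-N9, drawn double in the azide, become bonds of the new ring. What is new in the product? It has a five-membered tetrazole ring made of C8, N2, N5, N9 and N3, which shares C8 and N3 with the pyrimidine ring. N3 now bears three ring bonds, and the formal charges of the azide group are gone.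

Barriers from the reactant at its lowest located minimum, in electronic energy, in the gas phase, on geometries optimised at B3LYP-D3(BJ)/def2-SVP. This step's barrier is 25.8 kcal/mol at B3LYP/def2-SVP and 25.2 kcal/mol at B3LYP-D3(BJ)/def2-SVP: it moves by -0.6 kcal/mol. The class's own record, 355 steps computed alike: a median move of -0.6 kcal/mol, eight of ten from -1.0 kcal/mol to -0.5 kcal/mol: this step lies inside that span. What to allow for on a next step of this class computed alike: 0.4 kcal/mol around the barrier at B3LYP/def2-SVP with the class's median added, as in eight of ten or more of these steps. For this step the sum is 25.2 kcal/mol and the barrier at B3LYP-D3(BJ)/def2-SVP 25.2 kcal/mol: 0.0 kcal/mol apart, within the allowance.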